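Which bonds have to be made and broken in `C[C:1](C1CC1)=[CH2:8].C[C:10](=[O:5])[O:9][OH:4]>>C[C@@:1]1(C2CC2)[CH2:8][O:4]1.C[C:10]([OH:5])=[O:9]`? Three bonds form: C8-O4, C1-O4 and H4-O5. Two bonds break: O4-H4 and O4-O9.

Start with the alkene. C1 carries a methyl group and a cyclopropyl ring, and a double bond joins it to C8, the methylene end, which carries two hydrogens. None of the bonds in the list lies in the cyclopropyl ring.

Now look at peracetic acid, the second partner. Read along its chain: O5 is double-bonded to C10, C10 is singly bonded to O9, O9 is bonded to O4, and O4 carries H4. What does the alkene receive from this chain? One atom, O4. You can see it in the product, where O4 is bonded to both C1 and C8, and these three atoms make a three-membered ring, an epoxide. What remains of the double bond? C8-C1 drops to a single bond, and it stays in the new ring. C1 now carries four different groups, and the product is drawn with one configuration there.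

And the hydrogen? H4 leaves O4 and ends on O5, at the other end of the chain. What does that do to the rest of the acid? C10-O5 drops to a single bond, and O9-C10 rises to a double bond. So the two oxygens on C10 trade roles: O5, the carbonyl oxygen of peracetic acid, is the hydroxyl oxygen of acetic acid, and O9, once linked to O4, is its carbonyl oxygen. All these changes belong to the same step. How high is its barrier?

No structure was relaxed in a solvent: each number there rests on single points at the gas-phase geometries and is set against the gas phase; energies are electronic, at B3LYP-D3(BJ)/def2-SVP, the barrier counted from the complex of the two partners; 0.5 kcal/mol or less counts as about the same. For this transfer of O4, the calculation finds a barrier of 16.7 kcal/mol in the gas phase. The conductor-like model lowers the barrier by 2.7 kcal/mol in acetonitrile and lowers it by 1.4 kcal/mol in toluene. SMD lowers the barrier by 1.6 kcal/mol in acetonitrile and lowers it by 0.9 kcal/mol in toluene. Between the conductor-like model and SMD the barrier differs most for acetonitrile: by 1.1 kcal/mol, SMD's being the higher. The charges are IAO charges. The named atoms are, as drawn, C1 and C8 of the alkene and H4, O4, O5, O9 and C10 of peracetic acid: at them C8-O4, C1-O4 and H4-O5 form, O4-H4 and O4-O9 break, C8-C1 and C10-O5 each drop to a single bond, and O9-C10 rises to a double bond. Signs aside, the named atoms bear 0.23 e more charge at the transition state than at the reactant end of the path. Of every 100 steps computed alike whose named atoms bear over 0.10 e more charge, signs aside, at the transition state, acetonitrile in the conductor-like model lowers the barrier in 64, leaves it about the same in 20 and raises it in 16: this step is one of the 64 with the lower barrier; in SMD acetonitrile lowers this step's barrier.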